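`CC/[CH:1]=[CH:2]/[CH2:3][B:9](CC)CC>>CC[C@H:1]([CH:2]=[CH2:3])[B:9](CC)CC` and `CC[B:9](CC)[CH2:3]/[CH:2]=[CH:1]/Cl>>CC[B:9](CC)[C@H:1](Cl)[CH:2]=[CH2:3]`.

The two reactions shown share their class: either one, taken from left to right as drawn, is a 1,3-borotropic shift of an allylboron compound.

Common to both reactions are the boron atom B9, with two ethyl groups of its own, and the three-carbon chain C1, C2, C3. The left-hand side of each is an allylboron compound with B9 on C3 and the double bond at C2-C1; the right-hand side is its isomer, with B9 on C1 and a vinyl group that ends in C3. New on the right-hand side is the B9-C1 bond, and the B9-C3 bond is gone. C3-C2 rises to a double bond, and C2-C1 drops to a single bond. The one group that is changed stands on C1: the ethyl member has an ethyl group there, the chloro member a chlorine atom. On the left-hand side this group is attached to the alkene carbon C1, which has no bond to boron. On the right-hand side it is attached to the same C1, which now carries B9, a hydrogen and the vinyl group as well and is drawn as a stereocentre. On each side, the group sits directly on an atom whose bonds change.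

Only the medium changes; the reaction energies stay electronic and at B3LYP-D3(BJ)/def2-SVP; lower means more negative or less positive, and a lower member is named only where the two differ by more than 1.0 kcal/mol; the same structures, those optimised in the gas phase, are used in both media; a reaction energy is, for both members, the difference between the reactant and the product, each at its lowest located minimum, left-hand side subtracted from right-hand side.

The reaction energies in the gas phase are 3.3 kcal/mol (the ethyl member) and -1.8 kcal/mol (the chloro member); the difference comes to 5.1 kcal/mol, and the lower value belongs to the chloro member.

In a conductor-like polarizable continuum model of acetonitrile, 3.4 kcal/mol is computed as the reaction energy of the ethyl member, -1.5 kcal/mol as that of the chloro member: the chloro member is lower in reaction energy by 4.9 kcal/mol.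

Run the chloro member's reaction forwards and the ethyl member's backwards, on paper: the energy of that exchange is the chloro member's reaction energy less the ethyl member's.

Between the gas phase and the conductor-like model of acetonitrile the shifts in reaction energy are +0.1 kcal/mol for the ethyl member, +0.3 kcal/mol for the chloro member; that takes the difference from -5.1 kcal/mol to -4.9 kcal/mol: a change of 0.2 kcal/mol.

In this class, where 88 pairs of 89 reactions are counted, 0.4 kcal/mol is the median size of a difference's change, 0.3 kcal/mol that of a reaction energy's shift; in eight pairs out of ten the change is 0.7 kcal/mol or less; of 69 pairs with a lower member in the gas phase, that member is still the lower in the conductor-like model of acetonitrile in 68, the other one in none, and the call is too close in 1; this pair is part of that count.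

In the case of one more pair from this class, take the difference as it stands in the gas phase and use that value in the conductor-like model of acetonitrile: eight pairs out of ten stay within 0.7 kcal/mol; the ranking is kept in 68 of 69 ranked pairs; here the difference is no steadier than a single reaction energy, whose median shift is 0.3 kcal/mol against 0.4 kcal/mol; the 0.7 kcal/mol reflects how the differences scatter, not how accurate the continuum model is.

Carried over unchanged, this pair's difference would be off by 0.2 kcal/mol, within the 0.7 kcal/mol allowed; the chloro member stays the lower member, in the gas phase and in the conductor-like model of acetonitrile.

How often such an estimate holds was counted on some computed cases of the class; for further cases it may hold less often.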